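`c1ccc([C:6]#[N+:1][S-:5])cc1.COC(=O)OC[C:8]#[CH:9]>>COC(=O)OC[c:8]1[c:6](-c2ccccc2)[n:1][s:5][cH:9]1`

`c1ccc([C:6]#[N+:1][S-:5])cc1.FC(F)(F)C[C:8]#[CH:9]>>FC(F)(F)C[c:8]1[c:6](-c2ccccc2)[n:1][s:5][cH:9]1`

As drawn, from left to right, either reaction is a 1,3-dipolar cycloaddition of a nitrile sulfide to an alkyne.

The single change between the two structures is the group on the methylene carbon of the alkyne: the methoxycarbonyloxy member has a methoxycarbonyloxy group there, joined through an oxygen atom, and the trifluoromethyl member has a trifluoromethyl group, joined through its carbon atom. That methylene carbon lies between the changed group and C8, which gains a bond; the group itself stands on no reacting atom. The remaining atoms are the same in both reactions. The nitrile sulfide is benzonitrile sulfide: a phenyl ring stands on C6, a triple bond joins C6 to N1, and S5 is bonded to N1, with a formal positive charge on N1 and a formal negative charge on S5. The alkyne is terminal: C8 carries the methylene carbon, C9 carries a hydrogen, and a triple bond joins the two. Two bonds form, C6-C8 and S5-C9, and no bond breaks as drawn. C6-N1 and C8-C9, triple in the reactants, are ring bonds in the products. Each product is an isothiazole, a five-membered ring of one sulfur, one nitrogen and three carbon atoms. In it, the phenyl ring stands on C6, the methylene carbon with the changed group on C8, and the hydrogen on C9, which is bonded to S5.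

No structure is optimised anew in the solvent model: the geometries are the gas-phase ones; no lower barrier is named where the two lie within 1.0 kcal/mol; the kind of energy and the level stay the same throughout: electronic energy, at B3LYP-D3(BJ)/def2-SVP; a barrier means, for both members, the height above the separated molecules.

In the gas phase one finds a barrier of 6.3 kcal/mol for the methoxycarbonyloxy member and of 7.5 kcal/mol for the trifluoromethyl member; between the two lies a gap of 1.2 kcal/mol, the methoxycarbonyloxy member being the lower.

In a conductor-like polarizable continuum model of toluene the calculation gives 7.6 kcal/mol for the methoxycarbonyloxy member and 8.7 kcal/mol for the trifluoromethyl member; between the two lies a gap of 1.1 kcal/mol, the methoxycarbonyloxy member being the lower.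

The methoxycarbonyloxy member's barrier moves by +1.3 kcal/mol from the gas phase to the conductor-like model of toluene, the trifluoromethyl member's by +1.2 kcal/mol; the trifluoromethyl member's barrier less the methoxycarbonyloxy member's makes a gap of +1.2 kcal/mol before the change and of +1.1 kcal/mol after, a move of 0.1 kcal/mol.

For the 383 pairs counted in this class, which 291 reactions make up, the median size of a barrier's move is 1.2 kcal/mol, that of a gap's move 0.1 kcal/mol; 0.3 kcal/mol or less is the move of eight gaps in ten; the order that is called in the gas phase, in 134 pairs, stands in the conductor-like model of toluene in 121, is turned round in none and is too close to call in 13; the class's count takes in this pair too.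

Turning to a further pair of the class, what the gap is in the gas phase serves as the estimate in the conductor-like model of toluene, and eight of ten stay within 0.3 kcal/mol of that; a barrier by itself moves by 1.2 kcal/mol in the median, at least twice as far as a gap (0.1 kcal/mol); what is counted is what the change of medium does to a pair's gap, not the error of the continuum model.

This pair's own move of the gap, 0.1 kcal/mol, lies within the 0.3 kcal/mol that covers eight cases of ten; and the order stands: the lower barrier is the methoxycarbonyloxy member's in the gas phase and in the conductor-like model of toluene.

How often such an estimate holds was counted on some computed cases of the class; for further cases it may hold less often.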